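Student: How close can someone come to this transition state from the drawn structures alone, and where does the calculation land?

Let us start with what the forecaster had in hand. It saw the two drawn molecules, the product, the list of bonds that change, and the level and medium that were asked for. It saw no energy, no length and no bond order. The reaction is `[H]/[N:8]=[CH:3]\CN.C=[CH:1][NH2:9]>>C=[CH:1][NH:8][CH:3](CN)[NH2:9]`, and partner A is `[H]/[N:8]=[CH:3]\CN`, which bears C3 and N8, and partner B is `C=[CH:1][NH2:9]`, which bears C1 and N9. From the drawing anyone can read the exchange: C3-N9 forms, N8-C1 forms, and N9-C1 breaks. The amino group leaves the vinyl carbon for the imine carbon, and the imine nitrogen takes its place on C1. The reacting atoms C1, N9, C3 and N8 make up a ring of four atoms at the transition state.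

Now the reasoning. The forecaster reasoned that an exchange through four centres, with nothing to assist it, should be costly. It thought that the lone pair on N9 is conjugated with the vinyl group, so that loosening N9-C1 would be expensive. It argued that the attack of N9 on C3 would get only some help from an electrophilic imine carbon. It judged N8 to be a middling nucleophile, and it thought that C1 would offer that nitrogen no electrophilic site. From all this the forecaster expected a high barrier. On geometry, the forecaster pictured both new contacts as advanced but still stretched, and it expected C3-N9 to be the tighter of the two because of the electrophilic carbon. The forecaster reasoned that bond making and bond breaking should be about equally advanced, so that the saddle point would lie in the middle of the path.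

Then the optimised structure. I begin with the bond to the imine carbon, where the saddle point has a C3-N9 distance of 1.54 Å at the transition state. For this contact, the forecast of 1.85 Å for C3-N9 is 0.31 Å longer than the calculated value. The other new bond appears with an N8-C1 distance of 1.81 Å. The forecast of 1.95 Å for N8-C1 is 0.14 Å longer than the calculated value and counts as a hit. The bond that has to go stands at an N9-C1 distance of 1.56 Å, to be set beside an N9-C1 distance of 1.38 Å at the reactant end of the path.

How far has each bond come? A word on definitions is needed here: the charges are IAO charges and the bond orders are of Wiberg's kind, in the IAO basis, at B3LYP-D3(BJ)/def2-SVP. By that count, C3-N9 has covered 82% of the way to its product bond order at the transition state, while N8-C1 has covered 49% of the way to its product bond order. For the breaking bond, N9-C1 has covered 32% of the way to its product bond order. Bond making thus runs ahead of bond breaking, whereas the forecaster had expected them to be about equally advanced. Over the set, the three forming and breaking bonds have made 54% of their change in bond order on average. As to where the saddle point lies, the blind forecast that the transition state would be central holds: the saddle point is central.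

What moves at the top of the path? The structure has a single imaginary frequency of 394i cm-1, and N8-C1 makes up 81% of the stretching of the three forming and breaking bonds in the imaginary mode.

That leaves the height. The convention is this: barriers are counted from the separated molecules; unless something else is named they are given in electronic energy, in the gas phase, at ωB97M-V/def2-TZVP//B3LYP-D3(BJ)/def2-SVP. Splitting the climb into its parts, the 33.4 kcal/mol of electronic energy to distort partner A, the 31.7 kcal/mol of electronic energy to distort partner B and the electronic interaction energy of -14.3 kcal/mol between them add up to the barrier of 50.8 kcal/mol in electronic energy above the separated molecules at B3LYP-D3(BJ)/def2-SVP in the gas phase. Single points on the same geometry yield a barrier in electronic energy above the separated molecules at M06-2X/def2-TZVP//B3LYP-D3(BJ)/def2-SVP in the gas phase that comes to 51.9 kcal/mol. The reference functional arrives at a barrier in electronic energy above the separated molecules at ωB97M-V/def2-TZVP//B3LYP-D3(BJ)/def2-SVP in the gas phase that comes to 51.7 kcal/mol. Against that value, the blind forecast of 43.0 kcal/mol for the barrier in electronic energy above the separated molecules at ωB97M-V/def2-TZVP//B3LYP-D3(BJ)/def2-SVP in the gas phase lies 8.7 kcal/mol under the calculated value.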